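A: On the page: `Fc1ccccc1[C@@H:6]([CH:3]=[CH2:1])[O:4][C:2](C(F)(F)F)=[NH:7]>>Fc1ccccc1/[CH:6]=[CH:3]/[CH2:1][NH:7][C:2](C(F)(F)F)=[O:4]`. The forecaster thought straight away of the benzylic bond on C6 as the weak point.

B: What is the class of this step?

A: As drawn, from left to right, this step is a [3,3]-sigmatropic rearrangement of an allylic imidate to an amide (the Overman type).

B: Read the drawing for me, bond by bond.

A: C6 carries the fluorophenyl ring, C2 carries the trifluoromethyl group, and C1 is the methylene end of the alkene. N7-C1 forms and O4-C6 breaks. In the same step, C6-C3 rises to a double bond and C3-C1 drops to a single bond. C2-O4 rises to a double bond and N7-C2 drops to a single bond.

B: How did the forecaster get from there to a barrier?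

A: The forecaster reasoned that positive character on C6 should spread into the ring as the bond to O4 stretched. It thought the trifluoromethyl group would make N7 a poorer nucleophile and O4 a better leaving atom. The forecaster concluded that the benzylic weakening should take a little off the barrier.

B: And the look of the saddle point?

A: The forecaster pictured a loose, asymmetric structure. The breaking bond should already be stretched, and the forming bond should still be long. The forecaster argued that the new amide carbonyl and the conjugated styrene should give a large driving force, so the transition state should not be late. With the bond orders expected to have changed roughly halfway, the position should be central.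

B: Now the calculation. What is the setting, and how do the two ends of the path compare?

A: The setting, unless another is named: electronic energy, B3LYP-D3(BJ)/def2-SVP, the gas phase, with a barrier measured from the reactant at its lowest located minimum. The step has a -23.0 kcal/mol reaction energy at B3LYP-D3(BJ)/def2-SVP in the gas phase, in electronic energy, between the reactant and the product, each at its lowest located minimum.

B: What does a continuum medium do to the climb?

A: The barrier, counted from the reactant at its lowest located minimum, falls by 2.2 kcal/mol on the way from the gas phase into the SMD (solvation model based on density) continuum model of toluene, at B3LYP-D3(BJ)/def2-SVP, in electronic energy. The barrier, counted from the reactant at its lowest located minimum, falls by 4.0 kcal/mol on the way from the gas phase into the SMD (solvation model based on density) continuum model of acetonitrile, at B3LYP-D3(BJ)/def2-SVP, in electronic energy.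

B: How high is the climb itself?

A: Three further levels on the same structures come up for a start. One has a 25.2 kcal/mol barrier at B3LYP-D3(BJ)/def2-TZVP//B3LYP-D3(BJ)/def2-SVP in the gas phase, in electronic energy, above the reactant at its lowest located minimum. Next comes a 29.6 kcal/mol barrier at PBE0-D3(BJ)/def2-TZVP//B3LYP-D3(BJ)/def2-SVP in the gas phase, in electronic energy, above the reactant at its lowest located minimum. The third has a 34.8 kcal/mol barrier at M06-2X/6-311+G(d,p)//B3LYP-D3(BJ)/def2-SVP in the gas phase, in electronic energy, above the reactant at its lowest located minimum. The home setting has a 27.7 kcal/mol barrier at B3LYP-D3(BJ)/def2-SVP in the gas phase, in electronic energy, above the reactant at its lowest located minimum. The blind forecast of 26.0 kcal/mol for the barrier in electronic energy above the reactant at its lowest located minimum at B3LYP-D3(BJ)/def2-SVP in the gas phase proved 1.7 kcal/mol too low, which counts as a hit.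

B: On to the geometry of the saddle point. What does the ring look like?

A: The reacting atoms form a ring of six atoms, in a chair. The breaking bond shows O4-C6 at 1.44 Å at the reactant end of the path and then O4-C6 at 2.05 Å at the transition state. The forecast of 2.05 Å for O4-C6 proved exactly right, which counts as a hit.

B: And the forming bond?

A: The optimised product has N7-C1 at 1.45 Å at the product end of the path, against N7-C1 at 2.37 Å at the transition state. The forecast of 2.30 Å for N7-C1 proved 0.07 Å too short, which counts as a hit.

B: How far have the bonds come in electronic terms?

A: The bond orders are of Wiberg's kind, in the IAO basis and the charges are IAO charges. The saddle point has an O4-C6 bond order of 0.32 at the transition state and an N7-C1 bond order of 0.22. Elsewhere in the ring stand a C2-O4 bond order of 1.38 and a C6-C3 bond order of 1.32. Beside them stand an N7-C2 bond order of 1.58 and a C3-C1 bond order of 1.61.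

B: Put that as progress along the path.

A: O4-C6 has made 65% of its change in bond order. N7-C1 has made 22% of its change in bond order. The two forming and breaking bonds have made 43% of their change in bond order on average. The structure has a synchronicity of 0.51 at the transition state.

B: What about the sequence of events?

A: Along the path the bonds change in one stage. Along the path O4-C6 changes before N7-C1. At the transition state, N7-C1 is less advanced than O4-C6.

B: And the position of the saddle point on the path?

A: The blind forecast that the transition state would be central holds: this is a central transition state.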